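`[Pd+:1](<-[P:3](C(C)(C)C)(C)C(C)(C)C)([c:4]1cc(ccc1/C=C/C(Nc1cc2c(cc1)OCCO2)=O)C(F)(F)F)<-[OH:6][B-:5](O)(O)[c:2]1ccc(F)cc1>>[Pd:1](<-[OH:6][B:5](O)O)([c:4]1c(ccc(c1)C(F)(F)F)/C=C/C(Nc1cc2c(OCCO2)cc1)=O)(<-[P:3](C(C)(C)C)(C)C(C)(C)C)[c:2]1ccc(F)cc1`

From the fluorine at the far end of the fluorophenyl ring, the drawing leads to C2, the ring carbon bonded to boron B5. At the start C2 is bound to B5 and already reaches the fourth site on Pd1. B5 also carries hydroxyl groups, and the one at O6 gives both electrons to the cationic Pd1. Pd1 carries di-tert-butylmethylphosphine through P3. The last site on the metal holds C4 of an aryl ring with a trifluoromethyl group on it and, next to C4, an alkene chain ending in an amide whose nitrogen bears a benzodioxane ring. The drawing shows a transmetalation from boron to palladium. The bond Pd1-C2 is completed, and C2-B5 is lost. Both energies and geometries are those of the neural network potential OrbMol v2.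

The forecaster read Pd1 as an electrophilic cationic centre, sharpened by the electron-poor aryl at C4, and judged that little reorganisation was needed with the boronate already anchored through O6 and C2 already leaning on the metal. It pictured the loose contact tightening as C2-B5 stretched, with the fluorophenyl ring tilting to offer first its pi face and then its ipso sigma pair, and it counted the fluorine as only a mild drag. It set the barrier as modest but clearly above zero, on account of the strained ring of palladium, oxygen, boron and carbon and the aryl leaving a tetrahedral boron. It took the step to be clearly downhill, as a charge-separated pair in the gas phase became neutral trigonal boric acid and a strong bond from palladium to aryl carbon appeared. It limited that gain by the neighbouring aryl groups in the product and the weak oxygen donor left opposite C4. It placed the saddle point early to middling, as suited an exothermic step.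

The zero is the starting form, in gas-phase electronic energy. The calculation places a saddle point 12.0 kcal/mol above the start. A single initial conformer lies behind the barrier. For the barrier the guess was 9.0 kcal/mol, 3.0 kcal/mol too low. The end lies 2.2 kcal/mol above the start, which leaves 9.8 kcal/mol for the reverse step. On the end minus the start the forecaster gave -19.0 kcal/mol, which is 21.2 kcal/mol too low. The potential imitates ωB97M-V/def2-TZVPD.

The geometry follows the ring of Pd1, C2, B5 and O6 atom by atom. Pd1-C2 is 2.36 Å in the form it leaves, 2.15 Å at the saddle and 2.04 Å in the form it reaches. For the forming bond at the transition state the guess stood at 2.20 Å, 0.05 Å too long. C2-B5 is 1.65 Å in the form it leaves and 2.05 Å at the transition state. The forecast of 1.83 Å for the breaking bond at the transition state proved 0.22 Å too short. B5-O6 runs from 1.54 Å in the form it leaves to 1.46 Å at the saddle point and to 1.40 Å in the form it reaches. The sum of the three oxygen-boron-oxygen angles at B5 is 327° in the form it leaves, 343° at the saddle point and 360° in the form it reaches. The angle C2-Pd1-O6 reads 81° at the saddle, against 69° in the form it leaves and 87° in the form it reaches. The other ligands on the metal complete the picture. Around Pd1, C2 faces P3 and O6 faces C4 in the transition state. In the form it leaves Pd1-P3 is 2.29 Å, at the transition state 2.35 Å, in the form it reaches 2.41 Å. Pd1-C4 passes from 1.98 Å through 1.99 Å at the saddle to 1.98 Å. Only this one step of the cycle was calculated.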